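How high a barrier does this step face, and what does its transition state look like: `COc1ccc([S@:4]([CH2:7][CH3:9])=[O:3])cc1>>[CH2:9]=[CH2:7].COc1ccc([S:4][OH:3])cc1`?

At first sight the forecaster pictured the sulfinyl oxygen O3 reaching back to H9 on C9 in a cyclic transition state. Let us take this slowly and begin with what the drawing itself shows. S4 carries O3, the benzene ring with its methoxy group in the para position, and an ethyl group attached through C7. C9 is the methyl end of that ethyl group, and H9 is one of its hydrogens. Reading across the arrow, H9-O3 forms, H9-C9 breaks and C7-S4 breaks, while S4-O3 drops to a single bond and C9-C7 rises to a double bond in the ethylene that leaves. The ring stays on S4, and O3 ends up carrying the former H9.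

Now we can follow the reasoning about the barrier, which starts from the groups. The forecaster judged that they would give little help. It reasoned that the ethyl group would offer only an unactivated primary carbon as the source of H9. It expected the new double bond to have no conjugation to stabilise it. The forecaster thought the sulfoxide oxygen would be a moderate base that would have to pull the proton across. It argued that the electron-donating para methoxy group would leave sulfur slightly less electron-poor. It reasoned that this would not help C7-S4 to leave and might raise the barrier a little. From these points the forecaster inferred a single figure for the barrier.

The geometry came next in that reasoning. The forecaster expected the hydrogen transfer to stand close to its midpoint, with C7-S4 already quite stretched. It reasoned that H9 would lie somewhat past the midpoint toward O3, and it guessed a length for each of H9-C9 and H9-O3. The forecaster judged that both bond changes would stand partway and short of completion, and it concluded that the transition state should be central.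

Now for what the calculation says, beginning with the name of the step.

The step drawn here, read from left to right, is a sulfoxide syn elimination.

Before we talk about the climb, we need to agree on how it is counted. The level is M06-2X/def2-TZVP//B3LYP-D3(BJ)/def2-SVP in the gas phase and the energies are given in free energy (harmonic, 1 atm), unless something else is named; a barrier is counted from the minimum at the reactant end of the path. How high is the climb, then? On the geometries optimised at B3LYP-D3(BJ)/def2-SVP, the saddle point's and those of the minima on both sides, the barrier in free energy (harmonic, 1 atm) above the minimum at the reactant end of the path in the gas phase comes to 20.4 kcal/mol at B3LYP-D3(BJ)/def2-SVP, 24.7 kcal/mol at B3LYP/6-31G(d), 26.7 kcal/mol at M06-2X/6-311+G(d,p), 28.3 kcal/mol at M06-2X/6-31G(d) and 30.9 kcal/mol at M06-2X/def2-TZVP. The blind forecast of 33.0 kcal/mol for the barrier in free energy (harmonic, 1 atm) above the minimum at the reactant end of the path at M06-2X/def2-TZVP//B3LYP-D3(BJ)/def2-SVP in the gas phase lies 2.1 kcal/mol over the calculated value. Beyond the saddle point, the two ends of the path are separated by a reaction energy in free energy (harmonic, 1 atm) between the minima at the two ends of the path at M06-2X/def2-TZVP//B3LYP-D3(BJ)/def2-SVP in the gas phase that comes to 9.8 kcal/mol.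

Let us turn to the structure of the saddle point, one bond at a time, starting with the two bonds to H9. The bond on the carbon side goes from H9-C9 at 1.10 Å at the reactant end of the path to H9-C9 at 1.34 Å at the transition state. The forecast of 1.35 Å for H9-C9 is 0.01 Å longer than the calculated value and counts as a hit. The new bond on the oxygen side ends with H9-O3 at 0.98 Å at the product end of the path, against H9-O3 at 1.28 Å at the transition state. The forecast of 1.25 Å for H9-O3 is 0.03 Å shorter than the calculated value and counts as a hit. The carbon-sulfur bond goes from C7-S4 at 1.86 Å at the reactant end of the path to C7-S4 at 2.44 Å at the transition state.

Lengths are one view of the saddle point, and bond orders and charges are another, so we should say what those terms mean here. The charges are IAO charges and the bond orders are of Wiberg's kind, in the IAO basis, at B3LYP-D3(BJ)/def2-SVP. Look at the charges on the proton and on the atom that receives it. The hydrogen goes from 0.15 e on H9 at the reactant end of the path to 0.23 e on H9 at the transition state. The oxygen goes from -0.88 e on O3 at the reactant end of the path to -0.69 e on O3 at the transition state.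

The bond orders at the saddle point come next. The calculation has an H9-O3 bond order of 0.41. The bond order of C7-S4 at the transition state, 0.39, is smaller than that of H9-C9, 0.47. On the way to ethylene, the carbon-carbon bond shows a C9-C7 bond order of 1.41 at the transition state.

How far have the bonds come at the saddle point? H9-O3 stands at 50% of its change in bond order, H9-C9 stands at 52% of its change in bond order, and C7-S4 stands at 55% of its change in bond order. On average the three forming and breaking bonds stand at 52% of their change in bond order. The calculation also gives a synchronicity of 0.98 at the transition state. Along the path H9-C9 and H9-O3 change together, and the path runs in one stage. At the transition state, H9-O3, H9-C9 and C7-S4 are about equally far along. The blind forecast that the transition state would be central holds: the saddle point is central.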